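What could the forecaster see, and what not? It saw the drawn reactant `[H]/N=[CH:6]/[O:4][C:7](=C)[N:1](C)O`, the two products `[H]/N=[CH:6]/[N:1](C)O` and `C=[C:7]=[O:4]`, and the list of bonds that change. It saw no length, no bond order and no energy from any calculation.

The drawings themselves say this. In the reactant C7 carries both O4 and N1, and O4 carries C6, the carbon of the imine group. In the products C6 sits on N1, and C7 and O4 belong to the other molecule. Between the two pictures N1-C6 forms, C6-O4 breaks and N1-C7 breaks. The reacting atoms N1, C7, O4 and C6 make up a ring of four atoms at the transition state.

What has to be known to guess a barrier from that? The forecaster reasoned that the lone pair on N1 could attack C6 through the small ring. It thought that the imine nitrogen could take up charge, which should make the shift cheaper than one at a saturated carbon. Against this, the forecaster argued that the hydroxyl group on N1 would make that nitrogen a poorer nucleophile and that the four-membered arrangement would cost energy. The forecaster assumed a usual range for four-centre shifts of an acyl type, and it expected the loss of the second molecule to place this case in the upper part of that range.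

And the geometry? The forecaster pictured the attack of N1 on C6 as nearly complete at the transition state, with the new bond expected to be close to its final length. It expected C6-O4 to be clearly stretched beyond its reactant length, and it reasoned that the small ring would limit how far the two atoms could part. With the forming bond almost made and the breaking bonds elongated, the forecaster concluded that the transition state would be late.

The saddle point and the energies are the RGD1 data set's: electronic energies at B3LYP-D3/TZVP in the gas phase, each side as the set optimised it, each molecule on its own. The set assigned the saddle point to this reaction with a trained classifier and reports no path followed from it at a DFT level. Bond orders (Wiberg, IAO basis) and IAO charges are ours, at B3LYP-D3(BJ)/def2-SVP on the set's geometries.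

How close has N1 come to C6 at the saddle point? The optimised structure has N1-C6 measuring 1.79 Å at the transition state. On this distance: the forecast of 1.60 Å for N1-C6 was 0.19 Å too short.

What about the bond that C6 gives up to O4? The same structure shows C6-O4 measuring 1.75 Å. The forecast of 1.85 Å for C6-O4 was 0.10 Å too long, which counts as a hit.

A length alone does not say what share of a bond is left, and the bond orders are the next thing to ask for. They come out as N1-C6 with a bond order of 0.53 and C6-O4 with a bond order of 0.50. The third bond on the list is the one that must go if the second product is to leave. Here the calculation finds N1-C7 measuring 1.47 Å at the transition state and N1-C7 with a bond order of 0.91. Its neighbour in the ring appears as C7-O4 with a bond order of 1.22.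

How far has each bond come, set against its own change between reactant and products? Bond by bond: N1-C6 has made 45% of its change in bond order, C6-O4 has made 52% of its change in bond order, and N1-C7 has made 18% of its change in bond order. N1-C6 is further along than N1-C7 at the transition state, and at the transition state, N1-C7 is less advanced than C6-O4. Over the whole set, on average the three forming and breaking bonds stand at 38% of their change in bond order at the transition state. As to where the saddle point stands between the two sides, the blind forecast that the transition state would be late does not hold: the transition state is early.

That leaves the energies. How do the two sides compare? The computed balance is a reaction energy of 3.9 kcal/mol. For the way back there is a reverse barrier above the separate products that comes to 33.1 kcal/mol. How high is the forward climb? The saddle point stands as a 37.0 kcal/mol barrier above the reactant. For that height, the blind forecast of 40.0 kcal/mol for the barrier was 3.0 kcal/mol too high.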